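`F[B-:1](F)([CH2:4][CH:9]=[CH2:5])[N+:2](Cc1cccnc1)=[CH2:8]`

The left-hand structure is an adduct in which B1 carries two fluorine atoms, the nitrogen N2 and an allyl group bound through its methylene end C4; B1 bears a formal negative charge. N2 bears the formal positive charge. It carries a methylene group that links it to a pyridine ring, and it stands in a double bond to the methylene carbon C8. The allyl chain runs C4, C9, C5, with the double bond between C9 and C5. B1 and N2 are bonded directly, so C4 and C8 sit on neighbouring atoms. Counting along the bonds, C5 stands three bonds from B1 and C8 two.

The step as drawn is `F[B-:1](F)([CH2:4][CH:9]=[CH2:5])[N+:2](Cc1cccnc1)=[CH2:8]>>F[B:1](F)[N:2](Cc1cccnc1)[CH2:8][CH2:5][CH:9]=[CH2:4]`. The step drawn here, read from left to right, is a transfer of the allyl group from boron to the imine carbon within the adduct of an allylborane with an imine, over a ring of six, giving an aminoborane.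

Set side by side, the two structures require that C5-C8 forms and C4-B1 breaks. C5-C9 drops to a single bond, C9-C4 rises to a double bond, and N2-C8 drops to a single bond. On the right, B1 and N2 carry no formal charge, B1 has two fluorine atoms and N2 as its neighbours, and the chain on N2 runs C8, C5, C9, C4 and ends in a terminal double bond. What the drawings leave open is the place of the transition state on the path, and how the changes in C5-C8 and C4-B1 relate in time.

What follows is electronic energy at B3LYP-D3(BJ)/def2-SVP in the gas phase, with each barrier counted from the minimum at the reactant end of the path, wherever nothing else is named. The path computed for this step runs through the boat saddle point. Charges are IAO charges and bond orders are Wiberg bond orders in the IAO basis. The atoms to watch are C5 and C8 on one side of the ring of six, C4 and B1 on the other.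

Where on the path does the transition state lie? 46% of the stretch of the path in which the bonds change lies before the transition state. Looking at C5-C8 and C4-B1, the point at 46% of the stretch of the path in which the bonds change has an electronic energy at B3LYP-D3(BJ)/def2-SVP in the gas phase of 9.4 kcal/mol above the minimum at the reactant end of the path, with 2.14 Å for C5-C8 (bond order 0.43), 1.87 Å for C4-B1 (0.55). The climb comes out as a barrier of 9.4 kcal/mol at B3LYP-D3(BJ)/def2-SVP in the gas phase, in electronic energy, above the minimum at the reactant end of the path. Beside it stands a barrier of 13.5 kcal/mol at ωB97M-V/def2-TZVP//B3LYP-D3(BJ)/def2-SVP in the gas phase, in electronic energy, above the minimum at the reactant end of the path.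

How far have the two bonds changed at the transition state, judged by bond order? At the transition state the two forming and breaking bonds stand, on average, at 39% of their change in bond order; under 40% counts as early and over 60% as late, so it is early; the per cent of the stretch measures something else, the place on the way.

Do C5-C8 and C4-B1 change together or one after the other? Along the path C5-C8 and C4-B1 change together. In the calculation, C5-C8 is half changed at 50% of the stretch of the path in which the bonds change, and C4-B1 is half changed at 53% of that stretch. The path runs in one stage.

Then, on C5-C8 and C4-B1 again, the point at 76% of the stretch of the path in which the bonds change has an electronic energy at B3LYP-D3(BJ)/def2-SVP in the gas phase of 7.4 kcal/mol below the minimum at the reactant end of the path, with 1.71 Å for C5-C8 (bond order 0.87), 2.24 Å for C4-B1 (0.17). The point at 76% of that stretch is not the path's end: its energy stands 19.2 kcal/mol above the minimum at the product end of the path. The step comes with a reaction energy of -26.6 kcal/mol at B3LYP-D3(BJ)/def2-SVP in the gas phase, in electronic energy, between the minima at the two ends of the path.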